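Which bonds change when this nitrile ylide meets this alkene, and how far does its barrier depend on the calculation?

Let us begin with the groups that sit on the reacting atoms, as they are drawn in `[CH:9]#[N+:6][CH2-:8].CS(=O)(=O)/[CH:3]=[CH:1]/C>>CS(=O)(=O)[C@@H:3]1[CH2:8][N:6]=[CH:9][C@H:1]1C`. As drawn, from left to right, this step is a 1,3-dipolar cycloaddition of a nitrile ylide to an alkene.

The ylide is a chain of three atoms. C9 carries one hydrogen and is joined by a triple bond to N6, which bears the formal positive charge. N6 is joined by a single bond to C8, a methylene end that bears the formal negative charge. The two ends of the chain are therefore both carbons, and each carries hydrogen alone.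

In the alkene, C1 and C3 are joined by a double bond, and each of them carries one hydrogen. C3 also bears the methylsulfonyl group, attached through its sulfur, which holds two oxygens and a methyl group. C1 bears a methyl group. These two groups are drawn trans across the double bond.

The labels show which end meets which carbon. C9-C1 forms as a new bond, joining the hydrogen-bearing end of the ylide to the carbon with the methyl group. C8-C3 forms as a new bond, joining the methylene end to the carbon with the methylsulfonyl group. C1-C3 drops to a single bond.

The product has a new five-membered ring, running through C3, C8, N6, C9 and C1, with a double bond between N6 and C9. C1 now bears the methyl group, a hydrogen and C9, and C3 bears the methylsulfonyl group, a hydrogen and C8; both are drawn as stereocentres.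

On geometries from B3LYP-D3(BJ)/def2-SVP throughout: electronic energies in the gas phase, with barriers from the complex of the two partners. A complex of the two molecules lies 6.5 kcal/mol below them at M06-2X/def2-TZVP, and the saddle point 0.6 kcal/mol below them: counted from the separated molecules the barrier would be negative, so the barriers here count from the complex. At M06-2X/def2-TZVP this step's barrier is 5.9 kcal/mol, at ωB97M-V/def2-TZVP 6.3 kcal/mol: a move by +0.4 kcal/mol. In its class, 193 steps computed alike, the same change comes to 0.0 kcal/mol in the median and to between -0.3 kcal/mol and +0.5 kcal/mol in eight of ten: this step lies inside that span. A small median move, 0.0 kcal/mol: what counts on a next step of this class computed alike is the allowance, 0.5 kcal/mol around the barrier at M06-2X/def2-TZVP with the median added: it held in eight of ten or more of these steps. This step's own sum, 5.9 kcal/mol, misses its barrier at ωB97M-V/def2-TZVP by 0.4 kcal/mol: within the allowance; with nothing added the two barriers lie 0.4 kcal/mol apart; this step is one of the 193 steps counted.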